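`N#Cc1cccc([C@H:8]2[CH:6]=[CH:2][CH2:7][CH:3]=[CH:9]2)c1`

On the reacting carbon C8 of the structures in `N#Cc1cccc([C@H:8]2[CH:6]=[CH:2][CH2:7][CH:3]=[CH:9]2)c1>>N#Cc1cccc(-[c:8]2[cH:6][cH:2][cH:7][cH:3][cH:9]2)c1.[H][H]` sit two groups besides the ring itself: the hydrogen H8 and a benzene ring with a cyano group meta to the point of attachment. The other reacting carbon, C7, carries no such group; it is a methylene carbon bearing H7 and a second hydrogen, and that second hydrogen is still on C7 in the product as drawn. Next to C8 stand C6 and C9, next to C7 stand C2 and C3, and each of these four atoms carries one hydrogen. Two double bonds sit in the ring, one between C6 and C2, the other between C3 and C9. The ring that reacts has six members, and a single bond links it to the benzene ring that carries the cyano group. No bond of the cyano group or of its ring appears among the bonds that change in the drawing. C8 and C7 thus lie opposite each other, joined through two ring carbons on either side.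

The step drawn here, read from left to right, is a loss of dihydrogen from a cyclohexa-1,4-diene to an arene.

Read from the drawing, H8-H7 forms, H8-C8 breaks and C7-H7 breaks. On the right, C8 keeps its link to the cyano-bearing ring, and the six ring bonds C8-C6, C8-C9, C2-C7, C7-C3, C6-C2 and C3-C9 are drawn as those of a benzene ring.

Three things cannot be read from this drawing. How high is the barrier on the way from the reactant? Where along the path does the transition state lie? And do H8-C8 and C7-H7 change together or one after the other?

Two conventions need stating before the path can be followed. In this discussion, unless something else is named, an energy here is an electronic energy at B3LYP-D3(BJ)/def2-SVP in the gas phase, and a barrier is counted from the minimum at the reactant end of the path. In the same way, charges are IAO charges and bond orders are Wiberg bond orders in the IAO basis.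

Taking the path from the reactant end, the question of place comes up at the summit of the energy. The transition state comes at 36% of the stretch of the path in which the bonds change, and judged by how far the bond changes have come, the transition state is central. The atoms to watch at that saddle point are H8 and H7 and the carbons C8 and C7 that hold them. In the calculation, at 36% of the stretch of the path in which the bonds change the electronic energy at B3LYP-D3(BJ)/def2-SVP in the gas phase is 45.6 kcal/mol above the minimum at the reactant end of the path, with H8-H7 at 1.05 Å (bond order 0.40), H8-C8 at 1.50 Å (0.46), C7-H7 at 1.46 Å (0.48). The two carbon-hydrogen bonds can be compared at this same point. H8-C8 and C7-H7 are about equally far along at the transition state. As for the question of order along the path, along the path H8-C8 and C7-H7 change together, and along the path the bonds change in one stage.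

That leaves the height of the climb. The calculation gives for it a 45.6 kcal/mol barrier in electronic energy above the minimum at the reactant end of the path at B3LYP-D3(BJ)/def2-SVP in the gas phase. Beside it stands a 49.0 kcal/mol barrier in electronic energy above the minimum at the reactant end of the path at ωB97M-V/def2-TZVP//B3LYP-D3(BJ)/def2-SVP in the gas phase.

The same atoms deserve a second look on the other side of the saddle point, where the question is what has become of the contact between the two hydrogens and of their ties to the ring. At 74% of the stretch of the path in which the bonds change the electronic energy at B3LYP-D3(BJ)/def2-SVP in the gas phase is 30.5 kcal/mol above the minimum at the reactant end of the path, with H8-H7 at 0.78 Å (bond order 0.85), H8-C8 at 1.89 Å (0.10), C7-H7 at 1.87 Å (0.10). At 74% of that stretch the path is not yet at its end: the energy there lies 36.5 kcal/mol above the minimum at the product end of the path. The calculation finds a reaction energy of -6.0 kcal/mol in electronic energy between the minima at the two ends of the path at B3LYP-D3(BJ)/def2-SVP in the gas phase.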